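`C[NH:4][N:2](N)[N:9]=[C:3]=O>>C[NH:4][C:3](=O)/[N:9]=[N:2]/N`

Drawn out, this is a chain of three nitrogens whose middle nitrogen bears an amino group, a methylamino group and an isocyanate nitrogen. The methylamino group leaves the middle nitrogen and lands on the isocyanate carbon: N4-C3 forms, N2-N4 breaks. Which has come furthest at the transition state, the new bond from the methylamino nitrogen to the isocyanate carbon or the old bond from that nitrogen to the middle nitrogen?

Reactant end of the path, transition state, product end: in that order, the Wiberg orders (IAO basis, at B3LYP-D3(BJ)/def2-SVP) of the bonds that change: N4-C3 0.01, 0.63, 1.21; N2-N4 0.99, 0.75, 0.01; N9-C3 1.90, 1.50, 0.97; N2-N9 0.99, 1.00, 1.73.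

For the migrating methylamino group, among the bonds that form or break the one furthest along at the transition state is N4-C3, which forms, at 51% of its change in bond order; the one least far along is N2-N4, which breaks, at 25%. A synchronicity of 1 would mean that the bonds that form or break (N4-C3 and N2-N4) have all gone through the same share of their change in bond order at the transition state; it is 0.65, and the bonds that only change their order are not counted in it. N2-N4 makes up 65% of the stretching of the two forming and breaking bonds in the transition state's imaginary mode (298i cm-1): the largest share.

Again reactant end, transition state, product end of the path: the labelled atoms' IAO charges, at B3LYP-D3(BJ)/def2-SVP, in e: C3 0.50, 0.44, 0.51; N9 -0.25, -0.39, -0.26; N2 0.04, 0.03, -0.02; N4 -0.31, -0.19, -0.33.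

N9 is the isocyanate nitrogen, sitting between the carbonyl carbon and the middle nitrogen of the chain; N4 is the nitrogen that bears the methyl group and one hydrogen. In the calculation, N9 is more negative at the transition state than at either end of the path: by 0.14 e than at the reactant end, by 0.13 e than at the product end; N4 is more positive at the transition state than at either end of the path: by 0.12 e than at the reactant end, by 0.14 e than at the product end.

The Wiberg orders of an atom's own changing bonds, summed at the reactant end of the path, then at the transition state, then at the product end: N9 (N9-C3 and N2-N9): 2.89, 2.50, 2.70, with its lowest value at the transition state; N4 (N4-C3 and N2-N4): 1.00, 1.38, 1.22, with its highest value at the transition state.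

Where a labelled atom with two or more changing bonds is more negative at the transition state than at either end of the path, the sum of these bonds' orders is lowest at the transition state, by 0.10 or more against both ends, in 95 of every 100 such atoms in the steps computed for this set as this one was, neither lowest nor highest by that much in 5, and highest in 0; N9 belongs to the 95 with the lowest sum at the transition state.

The reacting atoms N4, C3, N9 and N2 form a ring of four atoms at the transition state, and for the passage through it the calculation gives a barrier in electronic energy above the minimum at the reactant end of the path at ωB97M-V/def2-TZVP//B3LYP-D3(BJ)/def2-SVP in the gas phase that comes to 15.5 kcal/mol.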